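Study notes, for me, later. The drawing first: `C/[N:1]=[N+:2](\C)[N-:9]c1cccc(Cl)c1.FC(F)(F)[C:7]#[CH:6]>>C[N:1]1[N:2](C)[N:9](c2cccc(Cl)c2)[CH:6]=[C:7]1C(F)(F)F`. On the left, N1 carries a methyl group. N2 carries the second methyl group and the formal positive charge. N9 carries the formal negative charge and a meta-chlorophenyl ring. On the alkyne, C7 bears the trifluoromethyl group and C6 bears a hydrogen. Two bonds form, N1-C7 and N9-C6, and these close a ring of five atoms. N1-N2 drops to a single bond, and C7-C6 drops to a double bond.

As drawn, from left to right, this step is a 1,3-dipolar cycloaddition of an azimine to an alkyne.

The forecaster reasoned that lone-pair repulsion along the three nitrogens made the dipole electron-rich. It reasoned that the trifluoromethyl group made the alkyne electron-poor. From that match one would expect a low barrier. The forecaster argued that the new sigma bonds should outweigh the lost pi bonds. It judged that three adjacent saturated nitrogens with repelling lone pairs should temper the release of energy.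

Time for energies: energies are given in electronic energy at ωB97M-V/def2-TZVP//B3LYP-D3(BJ)/def2-SVP in the gas phase, unless something else is named, and a barrier is counted from the separated molecules. The calculation gives a 10.6 kcal/mol barrier in electronic energy above the separated molecules at ωB97M-V/def2-TZVP//B3LYP-D3(BJ)/def2-SVP in the gas phase. The blind forecast of 12.0 kcal/mol for the barrier in electronic energy above the separated molecules at ωB97M-V/def2-TZVP//B3LYP-D3(BJ)/def2-SVP in the gas phase lies 1.4 kcal/mol over the calculated value and counts as a hit.

Now the ladder of energy kinds, one rung at a time. The first rung is an 11.4 kcal/mol barrier in electronic energy with zero-point energy above the separated molecules at ωB97M-V/def2-TZVP//B3LYP-D3(BJ)/def2-SVP in the gas phase. The enthalpy of activation is the difference in enthalpy between the saddle point and the starting molecules, which at constant pressure is the heat taken up in reaching the saddle point. The next rung is an 11.0 kcal/mol barrier in enthalpy above the separated molecules at ωB97M-V/def2-TZVP//B3LYP-D3(BJ)/def2-SVP in the gas phase. Free energy brings a 23.8 kcal/mol barrier in free energy (harmonic, 1 atm) above the separated molecules at ωB97M-V/def2-TZVP//B3LYP-D3(BJ)/def2-SVP in the gas phase. A different handling of the soft vibrations gives a 24.9 kcal/mol barrier in free energy (low modes after Grimme, 1 atm) above the separated molecules at ωB97M-V/def2-TZVP//B3LYP-D3(BJ)/def2-SVP in the gas phase. A change of standard state then brings a 23.0 kcal/mol barrier in free energy (low modes after Grimme, 1 M) above the separated molecules at ωB97M-V/def2-TZVP//B3LYP-D3(BJ)/def2-SVP in the gas phase. The harmonic counterpart is a 21.9 kcal/mol barrier in free energy (harmonic, 1 M) above the separated molecules at ωB97M-V/def2-TZVP//B3LYP-D3(BJ)/def2-SVP in the gas phase.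

So far every count ran from the separated molecules. The count can start elsewhere too. From that other start, the step shows a 17.0 kcal/mol barrier in electronic energy above the complex of the two partners at ωB97M-V/def2-TZVP//B3LYP-D3(BJ)/def2-SVP in the gas phase. The same start also yields an 18.5 kcal/mol barrier in free energy (low modes after Grimme, 1 atm) above the complex of the two partners at ωB97M-V/def2-TZVP//B3LYP-D3(BJ)/def2-SVP in the gas phase.

Last, where the step leads. The two sides have a reaction energy in electronic energy between the separate, relaxed molecules of the two sides at ωB97M-V/def2-TZVP//B3LYP-D3(BJ)/def2-SVP in the gas phase that comes to -63.7 kcal/mol. The blind forecast of -50.0 kcal/mol for the reaction energy in electronic energy between the separate, relaxed molecules of the two sides at ωB97M-V/def2-TZVP//B3LYP-D3(BJ)/def2-SVP in the gas phase lies 13.7 kcal/mol over the calculated value. The path has a reaction energy in electronic energy between the minima at the two ends of the path at ωB97M-V/def2-TZVP//B3LYP-D3(BJ)/def2-SVP in the gas phase that comes to -49.5 kcal/mol. The geometry method has a reaction energy in electronic energy between the minima at the two ends of the path at B3LYP-D3(BJ)/def2-SVP in the gas phase that comes to -47.4 kcal/mol.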